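What exactly changes, bond by bond, when the methyl hydrogen of this imine ends up on nitrogen?

Look at the groups in `N#CC/[N:6]=[CH:9]/[CH:4]=[CH:2]\[CH3:8]>>N#CC[NH:6]/[CH:9]=[CH:4]\[CH:2]=[CH2:8]`. On the left, N6 carries a methylene group bearing the cyano group. C8 is the methyl group, bonded to C2, and H8 is one of its three hydrogens. The step drawn here, read from left to right, is a [1,5] sigmatropic shift of hydrogen from a methyl group, cis to the imine carbon and facing the lone pair of nitrogen, to the nitrogen of a 1-azadiene, giving a dienamine.

The left-hand molecule is an open-chain imine: N6 is double-bonded to C9, C9 is bonded to C4, and C4 is double-bonded to C2. Each of C9, C4 and C2 bears one hydrogen. The right-hand molecule is an open-chain dienamine with the former H8 on N6. On the product side the H8-N6 bond is new, and the H8-C8 bond is gone. C9-N6 drops to a single bond, C4-C9 rises to a double bond, C2-C4 drops to a single bond, and C8-C2 rises to a double bond. C8 ends as a methylene end with two hydrogens.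

Both levels are run on one set of geometries, from B3LYP-D3(BJ)/def2-SVP; all energies are electronic energies in the gas phase; each reaction energy is taken between the reactant and the product, each at its lowest located minimum. From M06-2X/def2-TZVP to ωB97M-V/def2-TZVP this step's reaction energy goes from 2.3 kcal/mol to 3.5 kcal/mol: the reaction energy shifts by +1.2 kcal/mol. For this class (193 counted steps), shifts run from +0.6 kcal/mol to +1.5 kcal/mol in eight cases of ten, with a median of +1.1 kcal/mol; not among those counted, this step lies inside that span. As to a further step of the class, its reaction energy at M06-2X/def2-TZVP plus 1.1 kcal/mol stands for the one at ωB97M-V/def2-TZVP, with a margin of 0.5 kcal/mol, that span's farthest reach from its median; what the margin covers is the shift's spread among the counted steps, not the error of either level. For this step the rule yields 2.3 kcal/mol plus 1.1 kcal/mol, that is 3.4 kcal/mol, where ωB97M-V/def2-TZVP gives 3.5 kcal/mol; the two values lie 0.1 kcal/mol apart, inside the margin; if the 1.1 kcal/mol is left out, the gap comes to 1.2 kcal/mol.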